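`[Pd+:4](<-[P:1](C)(c1ccccc1)C)([c:3]1c(-c2cc(NC(Nc3ccc(cc3)C(C)C)=O)ccc2OC)n(nc1)C)<-[OH:2][B-:6](O)([c:5]1sccc1)O>>[Pd:4]([c:5]1sccc1)([c:3]1cnn(C)c1-c1cc(NC(=O)Nc2ccc(cc2)C(C)C)ccc1OC)(<-[OH:2][B:6](O)O)<-[P:1](c1ccccc1)(C)C`

From the thienyl end, the sulfur ring is attached through C5 to B6, which carries two hydroxyl groups and O2, and O2 gives both electrons to Pd4. Pd4 also holds C3 of a methylated pyrazole ring, whose neighbouring carbon bears a methoxyphenyl ring with a urea arm ending in an isopropylphenyl group. The phosphine is dimethylphenylphosphine, bound through P1. C5 already touches Pd4 at the start, though the drawing shows no bond between the two. Palladium carries a formal positive charge and boron a formal negative charge in the drawn start, and both are neutral in the end structure, where boric acid stays on Pd4 through O2. The step is the transmetalation of an aryl boronate to palladium. Pd4-C5 forms and C5-B6 breaks. Both geometries and energies were taken from OrbMol v2 (a neural network potential).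

A forecaster judged the step from the drawing alone. The charges on palladium and boron marked the start as a zwitterion held by the O2 bridge, and the four-membered ring of Pd4, O2, B6 and C5 seemed already in place, with C5 leaning into the vacant site opposite the phosphine, so little reorganisation was thought necessary. The electron-rich thienyl group looked ready to move, pushed by the tetrahedral boronate toward the electrophilic metal. As B6 became trigonal, the charge separation was expected to collapse, and in the gas phase that neutralisation promised a large driving force. Two costs were set against this gain: C5 would end opposite the strongly donating phosphine, and the neutral boric acid, a weak oxygen donor, would sit opposite the strongly donating pyrazolyl carbon C3. The crowded aryl group on the pyrazole was also counted as a mild cost, while the boron hydroxyl groups were thought to matter little. The forecaster therefore settled on a modest barrier, a clearly exothermic step and a saddle point somewhat early to central, with the forming bond still longer than its final value.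

The calculation gives its own account, energies first. Gas-phase electronic energy is meant, measured from the starting form. The path climbs to a saddle point 6.4 kcal/mol above the start. The path began from a single starting conformer. For the barrier the forecast came to 9.0 kcal/mol, 2.6 kcal/mol too high. The second minimum sits 11.2 kcal/mol below the first, which leaves 17.6 kcal/mol for the reverse step. On end minus start the forecaster gave -17.0 kcal/mol, which is 5.8 kcal/mol too low. The potential stands in for ωB97M-V in def2-TZVPD.

The geometry follows the atoms in transit. Before the step Pd4-C5 is 2.37 Å, at the saddle point 2.16 Å, after the step 2.04 Å. The guess of 2.25 Å for the forming bond at the saddle point came out 0.09 Å too long. Before the step C5-B6 is 1.65 Å, at the saddle point 1.90 Å. The guess for the breaking bond at the saddle point, 1.85 Å, ended up 0.05 Å too short. At the saddle point the sum of the three oxygen-boron-oxygen angles at B6 comes to 338°; it is 330° before the step and 360° after the step. The angle Pd4-C5-B6 moves from 85° before the step to 79° at the saddle. At the transition state the four atoms on Pd4 pair off, C5 across from P1 and O2 across from C3. The angle C3-Pd4-O2 moves from 177° through 172° in the transition state to 174°. Before the step Pd4-P1 is 2.23 Å, at the transition state 2.26 Å, after the step 2.34 Å. Only this step of the coupling was computed, starting from the bound boronate.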